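A: What the forecaster could see was the reaction as drawn, `C[C@H:6]1C[CH:1]=[CH:3][C@H:9]1[OH:4]>>C[C@H:6]1C[CH2:1][C@H:3]1[CH:9]=[O:4]`, the list of bonds that change, and the method. What it lacked was every number of the calculation.

B: Then read the drawing to me.

A: The reactant `C[C@H:6]1C[CH:1]=[CH:3][C@H:9]1[OH:4]` is a five-membered ring with a hydroxyl group on C9 and a methyl group on C6. The product `C[C@H:6]1C[CH2:1][C@H:3]1[CH:9]=[O:4]` is a four-membered ring that carries an aldehyde group. C6-C9 breaks and C6-C3 forms. O4-H4 breaks and C1-H4 forms. C9-O4 rises to a double bond, and C1-C3 drops to a single bond.

B: How did the forecaster get from there to a barrier?

A: The forecaster reasoned that moving a saturated carbon across to close a small ring should be costly. It expected a barrier above those of ordinary six-center hydrogen shifts.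

B: And the look of the transition state?

A: The forecaster thought that the gain from the new carbonyl group would be used up by the small ring. It expected a reaction energy near zero, so the transition state should be central. At such a point C6 should sit between C9 and C3, with C6-C3 still long. The forecaster pictured O4-H4 as already stretched, with the hydrogen expected to be on its way across to C1.

B: Now the calculation, geometry first. What ring do the reacting atoms make?

A: At the transition state they form a ring of six atoms. On the carbon side the optimised structure has C6-C9 at 2.13 Å at the transition state and C6-C3 at 1.96 Å. On that closing bond, the forecast of 2.15 Å for C6-C3 was 0.19 Å too long.

B: The hydrogen?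

A: The same structure shows O4-H4 at 1.09 Å, against O4-H4 at 0.97 Å at the reactant end of the path. The blind forecast of 1.30 Å for O4-H4 at the transition state was 0.21 Å too long. Its other contact is C1-H4 at 1.74 Å.

B: Lengths are one gauge. How far have the bonds changed?

A: A convention before that: by bond order is meant the Wiberg bond order in the IAO basis, by charge the IAO charge, at B3LYP-D3(BJ)/def2-SVP. For the carbon pair, C6-C9 stands at 65% of its change in bond order at the transition state, and C6-C3 stands at 50% of its change in bond order. For the hydrogen pair, O4-H4 stands at 31% of its change in bond order, and C1-H4 stands at 27% of its change in bond order.

B: What of the sequence along the path?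

A: The path has a single stage. Within it, along the path C6-C9 changes before O4-H4, and along the path O4-H4 and C1-H4 change together.

B: Which motion carries the system over the top?

A: The saddle point has a single imaginary frequency of 897i cm-1. In that mode, C1-H4 makes up 66% of the stretching of the four forming and breaking bonds in the imaginary mode, and O4-H4 makes up 28% of the stretching of the four forming and breaking bonds in the imaginary mode.

B: Where does the saddle point stand overall?

A: In the calculation, the four forming and breaking bonds have made 43% of their change in bond order on average at the transition state. As to position, the blind forecast that the transition state would be central holds: the transition state is central.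

B: That leaves the energies. What is the convention?

A: For all of them, barriers are counted from the minimum at the reactant end of the path; unless something else is named they are given in electronic energy, in the gas phase, at ωB97M-V/def2-TZVP//B3LYP-D3(BJ)/def2-SVP. The two ends of the path are separated by a reaction energy of 9.0 kcal/mol in electronic energy between the minima at the two ends of the path at ωB97M-V/def2-TZVP//B3LYP-D3(BJ)/def2-SVP in the gas phase. At this level, that is more uphill than the forecaster's guess of a reaction energy near zero.

B: How high is the climb?

A: The computed path has a barrier in electronic energy above the minimum at the reactant end of the path at ωB97M-V/def2-TZVP//B3LYP-D3(BJ)/def2-SVP in the gas phase that comes to 95.6 kcal/mol. For the height, the blind forecast of 58.0 kcal/mol for the barrier in electronic energy above the minimum at the reactant end of the path at ωB97M-V/def2-TZVP//B3LYP-D3(BJ)/def2-SVP in the gas phase was 37.6 kcal/mol too low.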